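Where between its two ends does the saddle point of this step sit?

The step as drawn: `CC[N+:3]([B-:2](F)(F)[CH2:9][CH:7]=[CH2:1])=[C:8](C)C>>CC[N:3]([B:2](F)F)[C:8](C)(C)[CH2:1][CH:7]=[CH2:9]`.

The step drawn here, read from left to right, is a transfer of the allyl group from boron to the imine carbon within the adduct of an allylborane with an imine, over a ring of six, giving an aminoborane.

Reading the reactant: B2 carries two fluorines, N3 and the allyl chain, which runs C9, C7, C1 with the double bond at the far end. N3 also carries an ethyl group and is double-bonded to C8, and C8 bears two methyl groups. C1-C8 forms and C9-B2 breaks. C7 is joined to C1, so a ring closes through C1, C7, C9, B2, N3 and C8. On the drawing, C1-C7 drops to a single bond, C7-C9 rises to a double bond and N3-C8 drops to a single bond.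

Open points for later: how long are the two key bonds at the saddle point, how far has each come, what happens to the charges at C8 and B2, how high is the climb, and where does the step end?

The optimised structure has C1-C8 at 2.17 Å and C9-B2 at 2.00 Å at the transition state, and a single imaginary frequency of 479i cm-1 belongs to it. The ring of six reacting atoms is a boat there.

How far has each bond come? By bond order is meant the Wiberg bond order in the IAO basis, by charge the IAO charge, at B3LYP-D3(BJ)/def2-SVP. C1-C8 has covered 42% of the way to its product bond order at the transition state, and C9-B2 has covered 48% of the way to its product bond order. The calculation also has a synchronicity of 0.93 at the transition state. Along the allyl chain and the imine link, the saddle point carries a bond order of 1.41 for C7-C9 at the transition state and a bond order of 1.45 for C1-C7, next to a bond order of 1.33 for N3-C8.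

Now the charges, atom by atom. For the carbon that gains a partner, the calculation has C8 with a charge of 0.24 e at the reactant end of the path and C8 with a charge of 0.19 e at the transition state. For the boron that gives one up, it has B2 with a charge of 0.57 e at the reactant end of the path and B2 with a charge of 0.61 e at the transition state.

So where on the path are we? The transition state is central, and the path has a single stage.

How high is the climb? For the energies, what follows is electronic energy at ωB97X-D/def2-TZVP on geometries from B3LYP-D3(BJ)/def2-SVP in the gas phase, with each barrier counted from the minimum at the reactant end of the path, wherever nothing else is named. The step needs a barrier of 26.2 kcal/mol in electronic energy above the minimum at the reactant end of the path at ωB97X-D/def2-TZVP//B3LYP-D3(BJ)/def2-SVP in the gas phase.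

And the end of the step? It closes with a reaction energy that comes to -14.0 kcal/mol in electronic energy between the minima at the two ends of the path at ωB97X-D/def2-TZVP//B3LYP-D3(BJ)/def2-SVP in the gas phase.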